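In `C1C[N+:9]([O-:6])=[CH:8]C1.C[N:7]=[CH2:3]>>C[N:7]1[O:6][N:9]2CCC[C@H:8]2[CH2:3]1` the bonds C8-C3 and O6-N7 have to form, while C8-N9 and C3-N7 each drop to a single bond; no bond is drawn as broken outright. The two molecules can also join the other way round. The five-membered cyclic dipole `C1C[N+:9]([O-:6])=[CH:8]C1` has the positive formal charge on N9, the negative one on O6 and a double bond between C8 and N9. The imine `C[N:7]=[CH2:3]` has a double bond between C3 and N7, and N7 carries the methyl group. The second way of joining is `C1C[N+:9]([O-:6])=[CH:8]C1.C[N:7]=[CH2:3]>>C[N:7]1[C@H:8]2CCC[N:9]2[O:6][CH2:3]1`: here C8-N7 and O6-C3 form, and C8-N9 and N7-C3 each drop to a single bond. Both ways close a new five-membered ring fused to the ring of the dipole. In one product O6 sits between N9 and N7; in the other O6 sits between N9 and C3, and C8 sits between N9 and N7.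

Each way of joining comes in two forms, named by the methyl group on N7: endo where it points to the side of N9, exo where it points away from N9. The path names also say where the imine carbon C3 goes, to the dipole carbon C8 or to the dipole oxygen O6. Four paths stand side by side: endo carbon to dipole carbon, exo carbon to dipole carbon, exo carbon to dipole oxygen and endo carbon to dipole oxygen. For the endo carbon to dipole carbon path and for the exo carbon to dipole carbon path alike: this way round is one of two ways in which these two partners could add; calculation alone does not settle which way such partners take in an experiment.

How far has each new bond come at each transition state? How high is each barrier? Does the gap between two paths lie with the way of joining, or with endo and exo?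

The progress of a new bond is counted against its bond order in the product, and the bond orders are of Wiberg's kind, in the IAO basis, at B3LYP-D3(BJ)/def2-SVP. Take the endo form of the carbon to carbon joining. C8-C3 has covered 63% of the way to its product bond order at the transition state of the endo carbon to dipole carbon path, and O6-N7 has covered 37% of the way to its product bond order. At the transition state of the endo carbon to dipole carbon path, O6-N7 is less advanced than C8-C3. The exo form makes the same two bonds. C8-C3 has covered 58% of the way to its product bond order at the transition state of the exo carbon to dipole carbon path, and O6-N7 has covered 38% of the way to its product bond order. At the transition state of the exo carbon to dipole carbon path, O6-N7 is less advanced than C8-C3. The oxygen paths make C8-N7 and O6-C3 in place of these. In the exo form, C8-N7 has covered 42% of the way to its product bond order at the transition state of the exo carbon to dipole oxygen path, and O6-C3 has covered 47% of the way to its product bond order. In the endo form, C8-N7 has covered 45% of the way to its product bond order at the transition state of the endo carbon to dipole oxygen path, and O6-C3 has covered 39% of the way to its product bond order. As for the place of each saddle point along its path, the transition state is central in all four paths.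

Now the heights. Unless something else is named, an energy here is an electronic energy at ωB97M-V/def2-TZVP on geometries from B3LYP-D3(BJ)/def2-SVP in the gas phase, and a barrier is counted from the separated molecules. For the four paths, in rising order of the barrier in electronic energy above the separated molecules at ωB97M-V/def2-TZVP//B3LYP-D3(BJ)/def2-SVP in the gas phase: the endo carbon to dipole oxygen path, 9.5 kcal/mol, and the exo carbon to dipole oxygen path, 10.4 kcal/mol, about the same; the exo carbon to dipole carbon path, 21.6 kcal/mol; the endo carbon to dipole carbon path, 25.5 kcal/mol. Within the oxygen pair, the barrier in electronic energy above the separated molecules at ωB97M-V/def2-TZVP//B3LYP-D3(BJ)/def2-SVP in the gas phase of the exo carbon to dipole oxygen path and that of the endo carbon to dipole oxygen path lie 0.9 kcal/mol apart, which counts as about the same. The endo carbon to dipole oxygen path and the exo carbon to dipole oxygen path lie too close to name a winner. And the two carbon paths? The barrier in electronic energy above the separated molecules at ωB97M-V/def2-TZVP//B3LYP-D3(BJ)/def2-SVP in the gas phase of the exo carbon to dipole carbon path lies 12.1 kcal/mol above that of the endo carbon to dipole oxygen path. The barrier in electronic energy above the separated molecules at ωB97M-V/def2-TZVP//B3LYP-D3(BJ)/def2-SVP in the gas phase of the endo carbon to dipole carbon path lies 16.0 kcal/mol above that of the endo carbon to dipole oxygen path.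

How evenly have the two new bonds grown on each path? In rising order of the synchronicity at the transition state: the endo carbon to dipole carbon path, 0.74, and the exo carbon to dipole carbon path, 0.79, about the same; the endo carbon to dipole oxygen path, 0.93, and the exo carbon to dipole oxygen path, 0.94, about the same. The mean progress of the two bonds can be set beside this. On average the two forming bonds stand at 50% of their change in bond order at the transition state of the endo carbon to dipole carbon path. On average the two forming bonds stand at 48% of their change in bond order at the transition state of the exo carbon to dipole carbon path. On average the two forming bonds stand at 44% of their change in bond order at the transition state of the exo carbon to dipole oxygen path. On average the two forming bonds stand at 42% of their change in bond order at the transition state of the endo carbon to dipole oxygen path.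

Does the mean share of bond change at the transition state go along with the barrier here?

Among the four paths, in every pair that differs in both, the lower barrier in electronic energy above the separated molecules at ωB97M-V/def2-TZVP//B3LYP-D3(BJ)/def2-SVP in the gas phase goes with the smaller mean share of their change in bond order that the two forming bonds have made at the transition state; in two further pairs the barrier differs though that share does not.

Now the reaction energies. The two carbon paths share one drawn product, `C[N:7]1[CH2:3][C@@H:8]2CCC[N:9]2[O:6]1`, and the two oxygen paths end in `C[N:7]1[CH2:3][O:6][N:9]2CCC[C@H:8]12` and `C[N:7]1[CH2:3][O:6][N:9]2CCC[C@@H:8]12`, which are mirror images; the configuration drawn at C8 is arbitrary, and each oxygen path gives both. For all four paths, in rising order of the reaction energy in electronic energy between the separate, relaxed molecules of the two sides at ωB97M-V/def2-TZVP//B3LYP-D3(BJ)/def2-SVP in the gas phase: the exo carbon to dipole oxygen path, -27.7 kcal/mol; the endo carbon to dipole oxygen path, -26.0 kcal/mol; the endo carbon to dipole carbon path, -2.8 kcal/mol, and the exo carbon to dipole carbon path, -2.8 kcal/mol, about the same. The gap in reaction energy between the two oxygen paths can only come from the conformers computed.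

Does the reaction energy go along with the barrier here?

Among the four paths, in every pair that differs in both, the lower barrier in electronic energy above the separated molecules at ωB97M-V/def2-TZVP//B3LYP-D3(BJ)/def2-SVP in the gas phase goes with the lower reaction energy between the separate, relaxed molecules of the two sides; in one further pair the barrier differs though the reaction energy does not.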